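Look at the reactant with me, `[H]/N=[C:8]([N:7]=[O:2])/[CH:9]=C/N`. What sits around the reacting atoms? C8 is an imine carbon: it has a double bond to a nitrogen that bears a hydrogen, a single bond to the nitroso nitrogen N7, and a single bond to C9. N7 has a double bond to O2. C9 is one end of a carbon-carbon double bond whose other end bears an amino group.

Now the product, `[NH+]#[C:8][N:7]([O-:2])/[CH:9]=C/N`. What has happened? The vinyl carbon has moved from carbon to nitrogen. The bond C9-N7 forms, and the bond C8-C9 breaks. As drawn, N7 now holds three partners, namely C8, C9 and O2; the N7-O2 double bond drops to a single bond, O2 bears a formal negative charge, and the nitrogen at the other side of C8 bears a formal positive charge and is drawn with a triple bond to C8.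

What does the saddle point look like? C8, C9 and N7 make a ring of three atoms there, and O2 stands outside that ring.

You need a convention for the energies, and here it is: unless something else is named, an energy here is an electronic energy at B3LYP-D3(BJ)/def2-SVP in the gas phase, and a barrier is counted from the minimum at the reactant end of the path. The saddle point and the minima on both sides were optimised at B3LYP-D3(BJ)/def2-SVP; every other level is a single point on those structures.

How high is the barrier at the level of the optimisation, and where does the product end lie? For the climb the calculation finds a barrier in electronic energy above the minimum at the reactant end of the path at B3LYP-D3(BJ)/def2-SVP in the gas phase that comes to 60.0 kcal/mol. The product side is described by a 29.2 kcal/mol reaction energy in electronic energy between the minima at the two ends of the path at B3LYP-D3(BJ)/def2-SVP in the gas phase.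

What do the other levels say? Take away the dispersion term and keep the basis set: going from B3LYP-D3(BJ)/def2-SVP to B3LYP/def2-SVP//B3LYP-D3(BJ)/def2-SVP, in electronic energy in the gas phase, moves the barrier, counted from the minimum at the reactant end of the path, by 0.6 kcal/mol, which counts as about the same. This level has a 28.8 kcal/mol reaction energy in electronic energy between the minima at the two ends of the path at B3LYP/def2-SVP//B3LYP-D3(BJ)/def2-SVP in the gas phase.

Next comes M06-2X with the triple-zeta basis set: going from B3LYP-D3(BJ)/def2-SVP to M06-2X/def2-TZVP//B3LYP-D3(BJ)/def2-SVP, in electronic energy in the gas phase, moves the barrier, counted from the minimum at the reactant end of the path, by 0.0 kcal/mol, which counts as about the same. For the two ends you get a 32.0 kcal/mol reaction energy in electronic energy between the minima at the two ends of the path at M06-2X/def2-TZVP//B3LYP-D3(BJ)/def2-SVP in the gas phase.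

Then the fourth level: going from B3LYP-D3(BJ)/def2-SVP to ωB97M-V/def2-TZVP//B3LYP-D3(BJ)/def2-SVP, in electronic energy in the gas phase, raises the barrier, counted from the minimum at the reactant end of the path, by 2.9 kcal/mol. Its single points yield a 33.0 kcal/mol reaction energy in electronic energy between the minima at the two ends of the path at ωB97M-V/def2-TZVP//B3LYP-D3(BJ)/def2-SVP in the gas phase.

Set all four barriers side by side in your notes: keeping the structures of the saddle point and of the minima on both sides as B3LYP-D3(BJ)/def2-SVP gave them, the barrier in electronic energy above the minimum at the reactant end of the path in the gas phase is 60.0 kcal/mol at B3LYP-D3(BJ)/def2-SVP, 59.4 kcal/mol at B3LYP/def2-SVP, 60.0 kcal/mol at M06-2X/def2-TZVP and 62.9 kcal/mol at ωB97M-V/def2-TZVP.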